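Trust the drawing before any number, and read it closely: `N#Cc1ccc([N:5]=[N+:1]=[N-:3])cc1.C[C:4]#[CH:9]>>C[c:4]1[n:5](-c2ccc(C#N)cc2)[n:1][n:3][cH:9]1`. In `N#Cc1ccc([N:5]=[N+:1]=[N-:3])cc1` the chain of three nitrogens runs N5, N1, N3. N5 carries a benzene ring, and that ring holds a cyano group at the position opposite the carbon bonded to N5. N1 stands in the middle of the chain; N3, at its open end, has no substituent at all. In `[CH:9]#[C:4]C` the two carbons of the triple bond differ as well: C4 carries a methyl group, and C9 carries one hydrogen. So the reacting ends of each molecule are unlike, and the drawing commits itself to one pairing. In `C[c:4]1[cH:9][n:3][n:1][n:5]1-c1ccc(C#N)cc1` N5 is bonded to C4 and N3 to C9, which places the methyl-bearing carbon next to the nitrogen that carries the benzene ring. Two bonds form, N5-C4 and N3-C9. The drawn product holds a five-membered ring of three nitrogens and two carbons. N1 stays bonded to N5 and N3, C4 stays bonded to C9, and no atom leaves.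

As drawn, from left to right, this step is a 1,3-dipolar cycloaddition of an azide to an alkyne. The path runs in one stage.

What, then, is left to doubt? The drawing gives neither a height nor a position for the transition state, and neither can be taken on trust. Any answer needs its terms stated. Energies are given in electronic energy at B3LYP-D3(BJ)/def2-SVP in the gas phase and a barrier is counted from the complex of the two partners, unless something else is named. The charges are IAO charges and the bond orders are of Wiberg's kind, in the IAO basis.

Where on the stretch in which N5-C4 and N3-C9 change does the transition state lie? 29% of the stretch of the path in which the bonds change lies before the transition state. Is that place on the way the same thing as progress in the bonds? Judged by how far the bond changes have come at the transition state, 23% on average (under 40% early, over 60% late), the transition state is early; the per cent of the stretch says where it lies on the way, which is another measure.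

How high must the two partners climb to reach it? The climb comes out as a barrier of 19.8 kcal/mol in electronic energy above the complex of the two partners at B3LYP-D3(BJ)/def2-SVP in the gas phase. Beside that figure stands a barrier of 24.9 kcal/mol in electronic energy above the complex of the two partners at ωB97M-V/def2-TZVP//B3LYP-D3(BJ)/def2-SVP in the gas phase.

What separates N5 from C4, and N3 from C9, on the product side of the transition state? 51% into the stretch of the path in which the bonds change, the electronic energy at B3LYP-D3(BJ)/def2-SVP in the gas phase stands at 9.9 kcal/mol above the complex of the two partners; N5-C4 is 2.11 Å long (bond order 0.49), N3-C9 is 1.72 Å long (0.77). And further along the path, how do those two pairs of atoms stand? 99% into that stretch the energy stands at -49.9 kcal/mol; N5-C4 is 1.49 Å long (bond order 1.13), N3-C9 is 1.38 Å long (1.28). Even so, at 99% of that stretch the path is not yet at its end: the energy there lies 12.6 kcal/mol above the minimum at the product end of the path. The step as a whole carries a reaction energy that comes to -62.5 kcal/mol in electronic energy between the minima at the two ends of the path at B3LYP-D3(BJ)/def2-SVP in the gas phase.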